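Given `C[C@H:6]([NH2:3])[C@@:4](C)(N)[CH:9]=O>>C/[CH:6]=[C:4](/C)N.O=[CH:9][NH2:3]`, with N3-C9 to be made and C4-C9 and C6-N3 to be broken, what happens at the reacting atoms, and where does the barrier of this step stand among steps of its class?

The class of this step gathers steps that start from one molecule, drawn from two public data sets and recomputed alike, in each of which, as here, a carbon-nitrogen bond forms, a carbon-carbon bond breaks, a carbon-nitrogen bond breaks and a carbon-carbon single bond becomes a double bond. The sorting looks at the changing bonds and at which of them share an atom, at nothing beyond in the molecule; the members hold up to 10 non-hydrogen atoms.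

The reactant, `C[C@H:6]([NH2:3])[C@@:4](C)(N)[CH:9]=O`, is an open chain of four carbons with C6 and C4 at its centre and the aldehyde carbon C9 at one end. C6 is a stereocentre bearing a hydrogen, a methyl group and the amino nitrogen N3. C4, the neighbouring stereocentre, is quaternary: it bears a methyl group, a second amino group, C6 and C9. At the saddle point, N3, C9, C4 and C6 form a ring of four atoms. C4-C6 rises to a double bond, and the one molecule gives two, `C/[CH:6]=[C:4](/C)N` and `[NH2:3][CH:9]=O`. The first is an enamine in which C6 now bears a hydrogen and a methyl group and C4 a methyl group and an amino group, drawn with the two methyl groups trans across the new double bond. The second is formamide, in which C9 now bears its oxygen, its hydrogen and N3.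

Counted from the minimum at the reactant end of the path: electronic energies, gas phase, geometries from B3LYP-D3(BJ)/def2-SVP throughout. 60.1 kcal/mol at M06-2X/def2-TZVP, 59.5 kcal/mol at ωB97M-V/def2-TZVP: this step's barrier moves by -0.6 kcal/mol between the two. Eight of ten of the 419 steps of its class computed alike show a move between -1.2 kcal/mol and +1.2 kcal/mol, with a median of +0.1 kcal/mol: this step lies inside that span. A small median move, +0.1 kcal/mol: the allowance is what to mind; for a next step of this class computed alike, add the class's median to its barrier at M06-2X/def2-TZVP and allow 1.3 kcal/mol either way for the barrier at ωB97M-V/def2-TZVP: eight of ten or more of the counted steps lay inside. This step's own barriers, 60.1 kcal/mol at M06-2X/def2-TZVP and 59.5 kcal/mol at ωB97M-V/def2-TZVP, differ by 0.6 kcal/mol; the sum with the median, 60.2 kcal/mol, is 0.7 kcal/mol off, within the allowance; on this step the median added makes the miss larger, not smaller. This step is itself among the 419 steps counted.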